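Which groups sit on the reacting atoms of `COc1ccc([C:5]#[N+:2][CH2-:9])cc1.CO[CH:3]=[CH2:1]>>COc1ccc([C:5]2=[N:2][CH2:9][C@@H:3](OC)[CH2:1]2)cc1`?

Two molecules stand on the left. In the first, C5 carries a benzene ring with a methoxy group para to it, and C9 is a methylene end with a formal negative charge, next to the formal positive charge on N2. In the second, C3 carries a methoxy group and one hydrogen, and C1, the other end of the double bond, is a methylene end with two hydrogens.

As drawn, from left to right, this step is a 1,3-dipolar cycloaddition of a nitrile ylide to an alkene.

Which atoms of the two molecules become bonded? Two bonds form. C5-C1 is a new bond between the carbon with the benzene ring and the methylene end of the second molecule. C9-C3 is a new bond between the methylene end of the first molecule and the carbon with the methoxy group.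

What is gone on the product side? C1-C3 drops to a single bond. The triple bond between C5 and N2 stands as a double bond. The formal charges on N2 and C9 are gone as well, and the drawing shows no link between two atoms cut.

What stands on the right? The product is one molecule, and it holds a five-membered ring of four carbons and one nitrogen. C3 is drawn as a stereocentre.

For both reaction energies the reactant side's energy is taken off the product side's: a difference between the separate, relaxed molecules of the two sides; the geometries, the harmonic frequencies and the energies all come from one level, B3LYP-D3(BJ)/def2-SVP in the gas phase; throughout this class two molecules become one. This step has an electronic reaction energy of -67.0 kcal/mol; with zero-point energy it stands at -61.8 kcal/mol: a correction of +5.2 kcal/mol. Every vibration keeps some energy even at absolute zero, its zero-point energy; two molecules end as one, so free motion has turned into further vibrations, and the product side holds more zero-point energy. Across all classes, over 22,029 computed steps in which two molecules become one (none larger than 28 non-hydrogen atoms), the corrections centre on a median of +4.5 kcal/mol, with four in five between +3.4 kcal/mol and +5.6 kcal/mol; for a similar step of a class not counted here: add 4.5 kcal/mol to its electronic reaction energy; margin 1.1 kcal/mol. That count is mostly of cycloadditions, though, and a whole class of any kind can lie outside its margin. +6.1 kcal/mol is the median correction of 262 counted steps of this one class; four in five of them lie from +5.6 kcal/mol to +6.6 kcal/mol; this step lies under that range. The reaction energy with zero-point energy of a further step of this class is estimated by its electronic reaction energy plus 6.1 kcal/mol, the margin being 0.5 kcal/mol, as far as that range reaches from the median; it is the correction's spread that the margin measures: how accurate the reaction energy is at this level is another matter. For this step the count of molecules alone leads to -62.5 kcal/mol, the calculation to -61.8 kcal/mol: a gap of 0.7 kcal/mol, inside the count's margin of 1.1 kcal/mol. Worked with the class's median, -67.0 kcal/mol plus 6.1 kcal/mol comes to -60.9 kcal/mol, 0.9 kcal/mol from the computed -61.8 kcal/mol, outside the class's margin of 0.5 kcal/mol; on this step the rule by the count of molecules is the closer of the two.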